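I begin with what the forecaster saw. It saw the structures and the bonds that change. It saw no number from the calculation. I take the same view of the step as drawn: `[cH:7]1[cH:5][n:1][n:3][cH:4][n:11]1.N#CC[CH:9]=[CH2:6]>>N#CC[C@H:9]1[C@@H:5]2[CH:7]=[N:11][C@@H:4]([N:3]=[N:1]2)[CH2:6]1`.

As drawn, from left to right, this step is a Diels-Alder reaction of an azine with an alkene or allene.

Partner A is `[cH:7]1[cH:5][n:1][n:3][cH:4][n:11]1`, which bears N1, N3, C4, C5, C7 and N11, and partner B is `[CH2:6]=[CH:9]CC#N`, which bears C6 and C9.

I read the ring atom by atom. C4 sits between N3 and N11. C5 is bonded to N1 and C7. On the alkene, C6 is the terminal carbon and C9 carries the cyanomethyl group. Two bonds form, C5-C9 and C4-C6. C9-C6 drops to a single bond. C5-N1, N3-C4, C7-C5 and C4-N11 each drop to a single bond. N1-N3 rises to a double bond. C7-N11 rises to a double bond.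

Now the forecast. The forecaster pictured the ring as an electron-poor diene and the alkene as its dienophile. It reasoned that electrons should flow from the alkene into the ring. The forecaster judged the cyano group to act mainly inductively from one carbon away. The forecaster concluded that the alkene was essentially unactivated. The forecaster reasoned that the barrier should stand above what an activated alkene would give.

Then the two new bonds. They should be clearly unequal at the saddle point. The forecaster thought C4 the most electrophilic ring carbon and it thought C6 the most nucleophilic alkene end. It expected C4-C6 to be the shorter of the two. It expected C5-C9 to lag, since C5 should be less electrophilic and C9 should feel its substituent. The forecaster reasoned that a climb of that height should make the transition state central.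

I go to the optimised saddle point. Take the bond at C5. The structure has C5-C9 measuring 2.19 Å at the transition state. The forecast of 2.48 Å for C5-C9 came out 0.29 Å too long. I turn to the bond at C4. Here the structure has C4-C6 measuring 2.08 Å. The forecast of 2.12 Å for C4-C6 came out 0.04 Å too long, which counts as a hit. The finished bonds give the scale, with C5-C9 measuring 1.57 Å at the product end of the path and C4-C6 measuring 1.55 Å.

Lengths are one measure. I want a second. By bond order is meant the Wiberg bond order in the IAO basis, by charge the IAO charge, at B3LYP-D3(BJ)/def2-SVP. At the saddle point I read a C5-C9 bond order of 0.37 at the transition state and a C4-C6 bond order of 0.43. The ring shows an N1-N3 bond order of 1.63 and a C7-N11 bond order of 1.63. The alkene shows a C9-C6 bond order of 1.47. Now the progress of the new bonds. C5-C9 has made 40% of its change in bond order, and C4-C6 has made 45% of its change in bond order. The two forming bonds have made 42% of their change in bond order on average. The blind forecast that the transition state would be central holds: the transition state is central. Along the path the bonds change in one stage.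

Next, the frontier orbitals. Partner A has the HOMO of partner A at -6.6 eV at B3LYP-D3(BJ)/def2-SVP and the LUMO of partner A at -2.3 eV at B3LYP-D3(BJ)/def2-SVP. Partner B has the HOMO of partner B at -7.9 eV at B3LYP-D3(BJ)/def2-SVP and the LUMO of partner B at -0.5 eV at B3LYP-D3(BJ)/def2-SVP. The gap from the HOMO of partner B to the LUMO of partner A at B3LYP-D3(BJ)/def2-SVP, 5.6 eV, is smaller than the gap from the HOMO of partner A to the LUMO of partner B at B3LYP-D3(BJ)/def2-SVP, 6.2 eV. I check the charges on the two partners. Partner B has given up 0.08 e of charge at the transition state, and partner A has taken up 0.08 e of charge at the transition state.

Now the energy, which I have held back until here. The level is ωB97M-V/def2-TZVP//B3LYP-D3(BJ)/def2-SVP in the gas phase, the energies are given in electronic energy and a barrier is counted from the complex of the two partners, unless something else is named. What does it cost to bring the partners into this shape? The 22.8 kcal/mol of electronic energy to distort partner A, the 13.0 kcal/mol of electronic energy to distort partner B and the electronic interaction energy of -19.8 kcal/mol between them add up to the barrier of 16.0 kcal/mol in electronic energy above the separated molecules at B3LYP-D3(BJ)/def2-SVP in the gas phase. Between the two, the electronic distortion energy of partner A at B3LYP-D3(BJ)/def2-SVP in the gas phase, 22.8 kcal/mol, is larger than that of partner B, 13.0 kcal/mol. The step as a whole carries a reaction energy of -13.4 kcal/mol between the minima at the two ends of the path, in electronic energy at ωB97M-V/def2-TZVP//B3LYP-D3(BJ)/def2-SVP in the gas phase. One number remains. The step has to clear a barrier that comes to 25.8 kcal/mol above the complex of the two partners, in electronic energy at ωB97M-V/def2-TZVP//B3LYP-D3(BJ)/def2-SVP in the gas phase. The blind forecast of 28.0 kcal/mol for the barrier in electronic energy above the complex of the two partners at ωB97M-V/def2-TZVP//B3LYP-D3(BJ)/def2-SVP in the gas phase came out 2.2 kcal/mol too high.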